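Let us begin with what the forecaster could see, and what it could not. It has the two structures, the bonds that change, the level, the medium and what was asked; it has no number from any calculation. So we put the same things on the board. As drawn, from left to right, this step is a [2+2] cycloaddition of two ketenes to a cyclobutane-1,3-dione. Partner A is `[CH2:6]=[C:3]=O`, which bears C3 and C6, and partner B is `CC(C)(C)[CH:7]=[C:4]=O`, which bears C4 and C7.

Read the drawing with us. C3 is the carbonyl carbon of partner A and C6 is its methylene end. C4 is the carbonyl carbon of partner B, and C7 is the carbon that carries the tert-butyl group and one hydrogen. Two bonds form, C6-C4 and C3-C7, each joining the carbonyl carbon of one partner to the outer carbon of the other. C6-C3 drops to a single bond, and C7-C4 drops to a single bond. The product as drawn has a four-membered ring with its two carbonyl groups across from each other, and the tert-butyl group stands on one ring carbon.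

Now the forecaster's turn at the board. The forecaster reasoned that the two bonds would not form evenly. It reasoned that the outer carbon of one ketene should attack the central carbon of the other, and that the second bond would close only after the first was substantially made. The forecaster thought the tert-butyl group would make C7 the more electron-rich outer carbon. The forecaster judged that C3 would be the more exposed and more electrophilic center. The forecaster therefore expected C3-C7 to lead, at a fairly advanced distance at the transition state. C6-C4 was expected to stay long, on the mistaken premise that it would have to reach the carbon next to the tert-butyl group; that carbon is C7, not C4. The forecaster reasoned that the twist toward the ring would cost energy. It reasoned that the tert-butyl group would add repulsion as C4 and C7 were drawn in. It thought that nothing around the pair would stabilise the charge building up along the leading bond. All these costs should go into the barrier above the complex. The forecaster concluded that one bond largely made and the other barely begun would put the transition state about midway overall, and that it should be called central.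

Now we turn to the calculation, and we take the geometry before anything else. What does a finished bond look like here? As a ruler, the optimised product gives a C6-C4 distance of 1.54 Å at the product end of the path and a C3-C7 distance of 1.54 Å.

Now we step back along the path and ask about the bond from C6 to C4. The optimised structure has a C6-C4 distance of 1.74 Å at the transition state. The forecast of 2.50 Å for C6-C4 is 0.76 Å longer than the calculated value. We walk across to the other new bond, C3-C7. The same structure has a C3-C7 distance of 2.68 Å. The forecast of 1.85 Å for C3-C7 is 0.83 Å shorter than the calculated value.

Lengths alone leave us asking how far each bond has come, so we bring in a second measure. Bond orders are Wiberg bond orders in the IAO basis, at B3LYP-D3(BJ)/def2-SVP. On the two new bonds we find a bond order of 0.63 for C6-C4 at the transition state and a bond order of 0.16 for C3-C7. The two bonds inherited from the ketenes carry a bond order of 1.28 for C6-C3 and a bond order of 1.47 for C7-C4. In terms of progress, C6-C4 has made 66% of its change in bond order, and C3-C7 has made 17% of its change in bond order. The blind forecast that C3-C7 would lead does not hold. On average the two forming bonds stand at 41% of their change in bond order. The blind forecast that the transition state would be central holds: this is a central transition state. The path has a single stage, and along the path C6-C4 changes before C3-C7.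

Which pairing of frontier orbitals do the partners offer? The gap from the HOMO of partner B to the LUMO of partner A at B3LYP-D3(BJ)/def2-SVP, 5.1 eV, is smaller than the gap from the HOMO of partner A to the LUMO of partner B at B3LYP-D3(BJ)/def2-SVP, 5.7 eV.

Next we ask what the partners pay to reach the saddle point, and what comes back from their contact. Energies are given in electronic energy at ωB97M-V/def2-TZVP//B3LYP-D3(BJ)/def2-SVP in the gas phase, unless something else is named, and a barrier is counted from the complex of the two partners. The electronic distortion energy of partner B at B3LYP-D3(BJ)/def2-SVP in the gas phase, 26.5 kcal/mol, is larger than that of partner A, 8.1 kcal/mol. The 8.1 kcal/mol of electronic energy to distort partner A, the 26.5 kcal/mol of electronic energy to distort partner B and the electronic interaction energy of -18.5 kcal/mol between them add up to the barrier of 16.1 kcal/mol in electronic energy above the separated molecules at B3LYP-D3(BJ)/def2-SVP in the gas phase.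

That leaves the ends of the path and the height between them. For the overall step the calculation gives a reaction energy of -24.2 kcal/mol in electronic energy between the minima at the two ends of the path at ωB97M-V/def2-TZVP//B3LYP-D3(BJ)/def2-SVP in the gas phase. The computed height of the saddle point is a barrier of 23.7 kcal/mol in electronic energy above the complex of the two partners at ωB97M-V/def2-TZVP//B3LYP-D3(BJ)/def2-SVP in the gas phase. The blind forecast of 27.0 kcal/mol for the barrier in electronic energy above the complex of the two partners at ωB97M-V/def2-TZVP//B3LYP-D3(BJ)/def2-SVP in the gas phase lies 3.3 kcal/mol over the calculated value.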